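A conjugated diene chain with a trifluoromethyl group at one end meets an aldehyde whose carbonyl carbon hangs on a cyclopropane ring: `FC(F)(F)/[CH:6]=[CH:1]/[CH:3]=[CH2:4].C1CC1[CH:8]=[O:5]>>FC(F)(F)[C@H:6]1[CH:1]=[CH:3][CH2:4][C@@H:8](C2CC2)[O:5]1`. In the drawing a six-membered ring with one oxygen closes; C4-C8 forms and C6-O5 forms.

To name the two molecules, partner A is `[CH2:4]=[CH:3]/[CH:1]=[CH:6]/C(F)(F)F`, which bears C1, C3, C4 and C6, and partner B is `[O:5]=[CH:8]C1CC1`, which bears O5 and C8. In the calculation at the reactant end of the path the two partners lie side by side in one complex.

In e, and in the order reactant end of the path, transition state, product end, the labelled atoms bear these IAO charges, at B3LYP-D3(BJ)/def2-SVP: C4 -0.26, -0.29, -0.26; C3 -0.14, -0.08, -0.13; C1 -0.11, -0.18, -0.18; C6 -0.20, -0.05, 0.05; C8 0.27, 0.17, 0.10; O5 -0.40, -0.43, -0.40.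

C6 is the diene carbon that carries the trifluoromethyl group, and in the product it is bonded to the ring oxygen O5. Along the computed path the largest shift toward positive charge among the labelled atoms on the way to the transition state is C6's: 0.15 e.

Of the whole shift in charge on the labelled atoms the larger part lies before the transition state.

The diene chain and its trifluoromethyl group make up one molecule, the aldehyde with its cyclopropyl group the other. Counted over whole molecules, partner A as a whole bears a net charge of +0.14 e at the transition state: it has given up that much negative charge to the other partner.

Once more in the order reactant end of the path, transition state, product end, the bonds that change have these Wiberg orders (IAO basis, at B3LYP-D3(BJ)/def2-SVP): C4-C8 0.00, 0.47, 0.99; C6-O5 0.00, 0.39, 0.98; C3-C1 1.10, 1.43, 1.91; C4-C3 1.90, 1.40, 1.03; C1-C6 1.83, 1.43, 1.00; C8-O5 1.86, 1.40, 0.92.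

A synchronicity of 1 would mean that the bonds that form or break (C4-C8 and C6-O5) have all gone through the same share of their change in bond order at the transition state; it is 0.91, and the bonds that only change their order are not counted in it.

Two of the changing bonds end at C6: the new bond to oxygen and the double bond of the diene that is drawn single in the product.

The Wiberg orders of an atom's own changing bonds, summed at the reactant end of the path, then at the transition state, then at the product end: C6 (C6-O5 and C1-C6): 1.83, 1.82, 1.98, with a value at the transition state that is neither its lowest nor its highest by as much as 0.10.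

The reacting atoms form a ring of six at the endo transition state, and the climb to it from the diene and the aldehyde comes out as a barrier of 30.1 kcal/mol in electronic energy above the separated molecules at ωB97M-V/def2-TZVP//B3LYP-D3(BJ)/def2-SVP in the gas phase.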